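Question: in the step `FC=[C:1]=[O:5].CO[CH:2]=[C:8]=O>>CO[C@@H:2]1/[C:1](=C\F)[O:5][C:8]1=O`, which bonds change at the labelled atoms, and how high is its barrier?

The answer begins with the groups. In `FC=[C:1]=[O:5]`, C1 is the middle carbon of a ketene: it holds O5 by a double bond and is doubly bonded to a carbon that carries one fluorine and one hydrogen. In `CO[CH:2]=[C:8]=O`, C8 is the middle carbon of the second ketene and holds its own oxygen by a double bond, while C2, the end carbon, carries the methoxy group and one hydrogen. The methoxy oxygen thus stands directly on a reacting atom, and the fluorine stands on the neighbour of one. Each partner is a chain of three heavy atoms joined by two double bonds.

The product as drawn is `CO[C@@H:2]1/[C:1](=C\F)[O:5][C:8]1=O`. Two bonds form to reach it. C2-C1 forms between the methoxy-bearing end of one partner and the middle carbon of the other, and C8-O5 forms between the middle carbon of the methoxy partner and the oxygen of the fluorine partner. C2-C8 drops to a single bond, and C1-O5 drops to a single bond. C1 stays doubly bonded to the fluorine-bearing carbon, and C8 stays doubly bonded to its own oxygen. Every atom of both partners stays in the product.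

The product holds a four-membered ring of three carbons and one oxygen. O5 ties C1 to C8, and with the carbonyl at C8 this makes an ester group inside the ring. The double bond to the fluorine-bearing carbon now stands outside the ring, on C1, and C2, with its methoxy group and hydrogen, is the one stereocentre drawn. What remains is the height of the barrier.

Each number in a solvent rests on single points at the gas-phase geometries, in electronic energy at B3LYP-D3(BJ)/def2-SVP, and is set against the gas phase; the barrier is counted from the complex of the two partners; up to 0.5 kcal/mol counts as about the same. The calculation finds a barrier of 7.3 kcal/mol in the gas phase for this step. In acetonitrile the conductor-like model lowers the barrier by 1.1 kcal/mol and SMD lowers it by 1.0 kcal/mol. In toluene the conductor-like model lowers the barrier by 0.6 kcal/mol and SMD lowers it by 0.4 kcal/mol: the second counts as about the same as in the gas phase. The fluorine stays on its carbon and the methoxy group stays on C2 through the whole step. In the conductor-like model the barrier comes out about the same in acetonitrile and in toluene: 0.5 kcal/mol apart. By charge is meant the IAO charge. The labelled atoms are, as drawn, C1 and C8, the middle carbons of the two ketenes, C2, the methoxy-bearing carbon, and O5, the oxygen of the fluorine partner; at them C2-C1 and C8-O5 form, C2-C8 drops to a single bond and C1-O5 drops to a single bond. Signs aside, the labelled atoms bear about as much charge at the transition state as at the reactant end of the path. Take 100 steps computed alike whose labelled atoms bear about as much charge, signs aside, at the transition state: acetonitrile in the conductor-like model lowers the barrier in 55 of them, leaves it about the same in 33 and raises it in 12; this step is among the 55 with the lower barrier; in SMD acetonitrile lowers this step's barrier.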